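In `C/[CH:2]=[CH:5]/c1cccc([N+](=O)[O-])c1.C[C:10](=[O:4])[O:1][OH:6]>>C[C@@H:2]1[C@@H:5](c2cccc([N+](=O)[O-])c2)[O:6]1.C[C:10]([OH:4])=[O:1]`, the alkene carbon C2 carries a methyl group and its partner C5 carries a benzene ring with a nitro group in the meta position. The peracid ends in O6, which bears H6 and is joined through O1 to the carbonyl carbon C10, whose double bond goes to O4. As drawn, from left to right, this step is an epoxidation of an alkene by a peracid (the Prilezhaev reaction). Reading across the arrow, C2-O6 and C5-O6 form, so O6 bridges the two carbons, and C2-C5 drops to a single bond. O6-O1 and O6-H6 break, and H6-O4 forms. C10-O4 drops to a single bond, and O1-C10 rises to a double bond.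

How high is the barrier of this step, and what does the word mean when one saddle point can be quoted in several kinds of energy, at several levels and in several media? Which number belongs to which choice? Energies are given in electronic energy at ωB97M-V/def2-TZVP//B3LYP-D3(BJ)/def2-SVP in the gas phase and a barrier is counted from the separated molecules, unless something else is named. The calculation gives the step a barrier of 23.6 kcal/mol at ωB97M-V/def2-TZVP//B3LYP-D3(BJ)/def2-SVP in the gas phase, in electronic energy, above the separated molecules.

Now the kind of energy changes while the saddle point stays. The first stop on this ladder is a barrier of 23.3 kcal/mol at ωB97M-V/def2-TZVP//B3LYP-D3(BJ)/def2-SVP in the gas phase, in electronic energy with zero-point energy, above the separated molecules. The enthalpy of activation is the difference in enthalpy between the saddle point and the separated molecules at a chosen temperature and pressure. The second stop is a barrier of 23.4 kcal/mol at ωB97M-V/def2-TZVP//B3LYP-D3(BJ)/def2-SVP in the gas phase, in enthalpy, above the separated molecules. Free energy is the third stop, with a barrier of 34.5 kcal/mol at ωB97M-V/def2-TZVP//B3LYP-D3(BJ)/def2-SVP in the gas phase, in free energy (harmonic, 1 atm), above the separated molecules. The other standard state gives a barrier of 32.6 kcal/mol at ωB97M-V/def2-TZVP//B3LYP-D3(BJ)/def2-SVP in the gas phase, in free energy (harmonic, 1 M), above the separated molecules. The treatment of the low modes is the next choice, and it gives a barrier of 36.2 kcal/mol at ωB97M-V/def2-TZVP//B3LYP-D3(BJ)/def2-SVP in the gas phase, in free energy (low modes after Grimme, 1 atm), above the separated molecules. Its partner at the other standard state is a barrier of 34.3 kcal/mol at ωB97M-V/def2-TZVP//B3LYP-D3(BJ)/def2-SVP in the gas phase, in free energy (low modes after Grimme, 1 M), above the separated molecules.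

Next the structures stay fixed and the level varies, with the energy back to the electronic kind. Keeping the structures of the saddle point and of the minima on both sides as B3LYP-D3(BJ)/def2-SVP gave them, the barrier in electronic energy above the separated molecules in the gas phase is 11.6 kcal/mol at B3LYP-D3(BJ)/def2-SVP, 27.5 kcal/mol at M06-2X/def2-TZVP, 20.4 kcal/mol at ωB97X-D/6-311+G(d,p), 23.3 kcal/mol at ωB97X-D/def2-TZVP and 23.6 kcal/mol at ωB97M-V/def2-TZVP. Each level can also be read as a step away from the level of the geometries. Taking the pairs in turn, set against B3LYP-D3(BJ)/def2-SVP, ωB97X-D/6-311+G(d,p)//B3LYP-D3(BJ)/def2-SVP raises the barrier, counted from the separated molecules, by 8.8 kcal/mol; both barriers are in electronic energy in the gas phase. Next, set against B3LYP-D3(BJ)/def2-SVP, ωB97X-D/def2-TZVP//B3LYP-D3(BJ)/def2-SVP raises the barrier, counted from the separated molecules, by 11.7 kcal/mol; both barriers are in electronic energy in the gas phase. The last pair is this one: set against B3LYP-D3(BJ)/def2-SVP, M06-2X/def2-TZVP//B3LYP-D3(BJ)/def2-SVP raises the barrier, counted from the separated molecules, by 15.9 kcal/mol; both barriers are in electronic energy in the gas phase.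

The medium is the final choice. Going from the gas phase to a conductor-like polarizable continuum model of acetonitrile at B3LYP-D3(BJ)/def2-SVP, in electronic energy, lowers the barrier, counted from the separated molecules, by 1.1 kcal/mol. With the second model of that solvent, going from the gas phase to the SMD (solvation model based on density) continuum model of acetonitrile at B3LYP-D3(BJ)/def2-SVP, in electronic energy, moves the barrier, counted from the separated molecules, by 0.0 kcal/mol: the two values count as about the same. For the other solvent, going from the gas phase to a conductor-like polarizable continuum model of toluene at B3LYP-D3(BJ)/def2-SVP, in electronic energy, moves the barrier, counted from the separated molecules, by 0.5 kcal/mol: the two values count as about the same. With its second model, going from the gas phase to the SMD (solvation model based on density) continuum model of toluene at B3LYP-D3(BJ)/def2-SVP, in electronic energy, moves the barrier, counted from the separated molecules, by 0.7 kcal/mol: the two values count as about the same.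

The path ends with a -54.2 kcal/mol reaction energy at B3LYP-D3(BJ)/def2-SVP in the gas phase, in electronic energy, between the minima at the two ends of the path. Its partner figure is a -54.5 kcal/mol reaction energy at ωB97M-V/def2-TZVP//B3LYP-D3(BJ)/def2-SVP in the gas phase, in electronic energy, between the minima at the two ends of the path.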